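Two molecules are drawn: a ketenimine, with a terminal methylene group joined through a central carbon to an imine nitrogen, and ethanol. The products are ethene and an imidic acid that carries a methyl group and a hydroxyl group on one carbon.

`N=[C:9]=[CH2:3].[CH3:8][CH2:1][OH:4]>>[CH2:8]=[CH2:1].[H]/N=[C:9](\[OH:4])[CH3:3]`

As drawn, C3-H8 and C9-O4 form, while H8-C8 and O4-C1 break. The reacting atoms form a ring of six atoms at the transition state.

For the ketenimine and ethanol, and likewise for ethene and the imidic acid, where the path begins and where it ends, the molecules lie side by side in one complex.

Atom by atom, the IAO charge, at B3LYP-D3(BJ)/def2-SVP, in e at the reactant end of the path, then at the transition state, then at the product end: H8 0.14, 0.18, 0.15; C8 -0.40, -0.42, -0.27; C1 -0.02, -0.08, -0.28; O4 -0.54, -0.39, -0.48; C9 0.23, 0.30, 0.36; C3 -0.45, -0.50, -0.43.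

O4 is the hydroxyl oxygen of ethanol, bonded to the methylene carbon C1 at the start and to the central carbon C9 of the ketenimine at the end. The calculation finds that among the named atoms O4 has become more positive by 0.15 e on the way to the transition state, more than any other.

Most of the shift in charge on the named atoms comes after the transition state.

The Wiberg bond orders (IAO basis, at B3LYP-D3(BJ)/def2-SVP) of the bonds that change, again at the reactant end of the path, the transition state and the product end: C3-H8 0.00, 0.16, 0.94; C9-O4 0.00, 0.80, 1.04; H8-C8 0.96, 0.75, 0.00; O4-C1 0.97, 0.46, 0.01; C8-C1 1.02, 1.21, 2.03; C3-C9 1.83, 1.34, 1.01.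

C9-O4 joins the hydroxyl oxygen to the carbon that sits between the nitrogen and the terminal methylene group. C3-H8 joins that methylene carbon to a hydrogen taken from the methyl group of ethanol. In the computed bond orders, among the bonds that form or break the one furthest along at the transition state is C9-O4, which forms, at 77% of its change in bond order; the one least far along is C3-H8, which forms, at 17%.

The transition state has a single imaginary frequency of 500i cm-1; of the stretching of the four forming and breaking bonds in that mode O4-C1 and C3-H8 make up the largest shares, 44% and 41%.

Two of the changing bonds end at the hydroxyl oxygen O4.

Added up over the changing bonds that end at one atom, the Wiberg orders at the reactant end of the path, at the transition state and at the product end come to: O4 (C9-O4 and O4-C1): 0.97, 1.26, 1.05, highest at the transition state.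

For this transfer of a hydroxyl group and a hydrogen atom from ethanol to the ketenimine, the computed path has a barrier in electronic energy above the separated molecules at ωB97M-V/def2-TZVP//B3LYP-D3(BJ)/def2-SVP in the gas phase that comes to 55.8 kcal/mol.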